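How high is the barrier of `COC(OC)[CH2:1][C:7][O:9]C>>COC(OC)/[CH:1]=[CH:7]/[O:9]C`, and where between its two ends does the saddle point lie? The step drawn here, read from left to right, is a 1,2-shift of hydrogen in a singlet carbene. In the reactant, C7 is the carbene carbon: it is bonded to just two atoms, C1 and the methoxy oxygen O9. C1 is a methylene carbon that bears H1, a second hydrogen and the dimethoxymethyl group. In the product, the former H1 sits on C7, C1 keeps its other hydrogen and its group, and C1-C7 is drawn double. One bond forms, H1-C7, and one breaks, H1-C1. The oxygen stays on C7 throughout, and O9-C7 is drawn single on both sides. Three questions are open. How far has each bond to H1 come at the saddle point? What do C1-C7 and O9-C7 look like there? And which way does charge run as H1 crosses from one carbon to its neighbour?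

The two end structures have H1-C1 measuring 1.11 Å at the reactant end of the path and H1-C7 measuring 1.10 Å at the product end of the path. The optimised saddle point has H1-C7 at 1.31 Å and H1-C1 at 1.34 Å at the transition state. The charges are IAO charges and the bond orders are of Wiberg's kind, in the IAO basis, at B3LYP-D3(BJ)/def2-SVP. H1-C7 stands at 49% of its change in bond order at the transition state, and H1-C1 stands at 53% of its change in bond order. The two forming and breaking bonds have made 51% of their change in bond order on average, with a synchronicity of 0.97 at the transition state. The saddle point is central, and the path runs in one stage. The heavy-atom framework around C7 has C1-C7 with a bond order of 1.43 at the transition state and O9-C7 with a bond order of 1.20. For the charges, the calculation places -0.29 e on C1 at the reactant end of the path, -0.01 e on C7 and 0.15 e on H1. The same atoms then carry -0.19 e on C1 at the transition state, -0.11 e on C7 and 0.22 e on H1.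

How high is the saddle point, then? Unless something else is named, an energy here is an electronic energy at ωB97M-V/def2-TZVP on geometries from B3LYP-D3(BJ)/def2-SVP in the gas phase and a barrier is counted from the minimum at the reactant end of the path. The climb comes out as a barrier of 21.8 kcal/mol at ωB97M-V/def2-TZVP//B3LYP-D3(BJ)/def2-SVP in the gas phase, in electronic energy, above the minimum at the reactant end of the path. Where does the step end? The product lies at a reaction energy of -46.3 kcal/mol at ωB97M-V/def2-TZVP//B3LYP-D3(BJ)/def2-SVP in the gas phase, in electronic energy, between the minima at the two ends of the path.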